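For the bonds to be made and broken, start from the labelled drawing: `COC(OC)c1cc[c:9]([O:1]/[CH:6]=[N:3]/C)nc1>>COC(OC)c1cc[c:9]([N:3](C)[CH:6]=[O:1])nc1`. The new bond is C9-N3, and the bond that breaks is C9-O1. C9 is the ring carbon next to the ring nitrogen. On the left it carries O1, O1 is joined to C6, and C6 is joined to N3, which carries a methyl group. On the right, C9 carries N3 directly, N3 keeps its methyl group and its link to C6, and C6 ends up as a formyl carbon with O1 on it. O1-C6 rises to a double bond and C6-N3 drops to a single bond. O1, C6 and N3 form a chain of three atoms on both sides, and C9 is bonded to one end of that chain on the left and to the other end on the right. The six-membered ring and the dimethoxymethyl group on it are drawn alike on both sides.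

The step drawn here, read from left to right, is a Chapman rearrangement.

What I want to know as a synthetic chemist is the price of moving C9 from oxygen to nitrogen. That figure has to come from a calculation. The saddle point and the minima on both sides were optimised at B3LYP-D3(BJ)/def2-SVP, and each of the other levels here is a single point on those geometries. The level is B3LYP-D3(BJ)/def2-SVP in the gas phase, the energies are given in electronic energy and a barrier is counted from the reactant at its lowest located minimum, unless something else is named. How high is the barrier on these structures? How far does the number differ from one level to the next? And what happens to the energy of the whole step?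

Take the shifts one level at a time, ahead of any barrier. The first single point keeps the basis set and changes the functional: in electronic energy in the gas phase, the change from B3LYP-D3(BJ)/def2-SVP to PBE0-D3(BJ)/def2-SVP//B3LYP-D3(BJ)/def2-SVP lowers the barrier, counted from the reactant at its lowest located minimum, by 1.2 kcal/mol. The second changes functional and basis set at once: in electronic energy in the gas phase, the change from B3LYP-D3(BJ)/def2-SVP to M06-2X/6-311+G(d,p)//B3LYP-D3(BJ)/def2-SVP raises the barrier, counted from the reactant at its lowest located minimum, by 3.7 kcal/mol. The third again changes both: in electronic energy in the gas phase, the change from B3LYP-D3(BJ)/def2-SVP to ωB97X-D/def2-TZVP//B3LYP-D3(BJ)/def2-SVP raises the barrier, counted from the reactant at its lowest located minimum, by 1.7 kcal/mol.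

Now the barriers themselves, beginning where the geometry was found and then in the same order. The saddle point of this step stands at a barrier of 38.7 kcal/mol in electronic energy above the reactant at its lowest located minimum at B3LYP-D3(BJ)/def2-SVP in the gas phase. The first single point gives a barrier of 37.5 kcal/mol in electronic energy above the reactant at its lowest located minimum at PBE0-D3(BJ)/def2-SVP//B3LYP-D3(BJ)/def2-SVP in the gas phase. From the second comes a barrier of 42.4 kcal/mol in electronic energy above the reactant at its lowest located minimum at M06-2X/6-311+G(d,p)//B3LYP-D3(BJ)/def2-SVP in the gas phase. The third gives a barrier of 40.4 kcal/mol in electronic energy above the reactant at its lowest located minimum at ωB97X-D/def2-TZVP//B3LYP-D3(BJ)/def2-SVP in the gas phase.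

What remains is the energy of the whole step, from the structure on the left to the structure on the right, taken in the same order. The step as drawn comes out with a reaction energy of -25.0 kcal/mol in electronic energy between the reactant and the product, each at its lowest located minimum at B3LYP-D3(BJ)/def2-SVP in the gas phase. The first single point carries a reaction energy of -26.2 kcal/mol in electronic energy between the reactant and the product, each at its lowest located minimum at PBE0-D3(BJ)/def2-SVP//B3LYP-D3(BJ)/def2-SVP in the gas phase. With the second, the step has a reaction energy of -21.9 kcal/mol in electronic energy between the reactant and the product, each at its lowest located minimum at M06-2X/6-311+G(d,p)//B3LYP-D3(BJ)/def2-SVP in the gas phase. The third closes the series with a reaction energy of -22.4 kcal/mol in electronic energy between the reactant and the product, each at its lowest located minimum at ωB97X-D/def2-TZVP//B3LYP-D3(BJ)/def2-SVP in the gas phase.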